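Start with what is drawn: `COC(=O)[N:5]=[N+:4]=[N-:2].C[C:3](Oc1ccccc1)=[CH2:6]>>COC(=O)[N:5]1[N:4]=[N:2][CH2:6][C@:3]1(C)Oc1ccccc1`. Which groups sit on the reacting atoms? On the azide, N5 carries the ester group, and N4 links it to the terminal N2, which carries nothing further. On the alkene, C3 bears a methyl group and a phenoxy group, while C6 is a bare methylene end. Two bonds form, N5-C3 and N2-C6, and in the product N5, N4, N2, C6 and C3 make up a ring of five atoms.

As drawn, from left to right, this step is a 1,3-dipolar cycloaddition of an azide to an alkene.

What would you predict from the drawing alone? From the structures the forecaster reasoned that the phenoxy oxygen would make the enol ether electron-rich and that the ester group would make the azide electron-poor. The forecaster argued that this charge complementarity should bring the barrier down. It expected the ester conjugation of the azide and the cost of a quaternary centre at C3 to keep the barrier from being very low. For the reaction energy, the forecaster expected a clearly downhill step because two pi bonds would give way to two new single bonds. It also reasoned that the lost conjugation of the enol ether would trim that gain.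

So how high is the climb? First fix the convention: unless the sentence names something else, read every energy as electronic energy at ωB97M-V/def2-TZVP on geometries from B3LYP-D3(BJ)/def2-SVP in the gas phase and every barrier as measured from the separated molecules. The calculation finds a 20.0 kcal/mol barrier at ωB97M-V/def2-TZVP//B3LYP-D3(BJ)/def2-SVP in the gas phase, in electronic energy, above the separated molecules. The blind forecast of 16.0 kcal/mol for the barrier in electronic energy above the separated molecules at ωB97M-V/def2-TZVP//B3LYP-D3(BJ)/def2-SVP in the gas phase turned out 4.0 kcal/mol too low.

Now walk through the kinds of energy for this one saddle point. Zero-point energy comes first, and you get a 21.0 kcal/mol barrier at ωB97M-V/def2-TZVP//B3LYP-D3(BJ)/def2-SVP in the gas phase, in electronic energy with zero-point energy, above the separated molecules.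

What is the enthalpy of activation? It is the heat content of the saddle point minus that of the separated molecules, with zero-point energy, thermal energy and the pressure-volume term included at both ends. For this step you find a 20.5 kcal/mol barrier at ωB97M-V/def2-TZVP//B3LYP-D3(BJ)/def2-SVP in the gas phase, in enthalpy, above the separated molecules.

The next kind is free energy, and here the calculation has a 34.4 kcal/mol barrier at ωB97M-V/def2-TZVP//B3LYP-D3(BJ)/def2-SVP in the gas phase, in free energy (harmonic, 1 atm), above the separated molecules. What about the low modes? Their treatment brings a 35.1 kcal/mol barrier at ωB97M-V/def2-TZVP//B3LYP-D3(BJ)/def2-SVP in the gas phase, in free energy (low modes after Grimme, 1 atm), above the separated molecules. And the standard state? The harmonic treatment brings a 32.5 kcal/mol barrier at ωB97M-V/def2-TZVP//B3LYP-D3(BJ)/def2-SVP in the gas phase, in free energy (harmonic, 1 M), above the separated molecules. The low-mode treatment brings a 33.2 kcal/mol barrier at ωB97M-V/def2-TZVP//B3LYP-D3(BJ)/def2-SVP in the gas phase, in free energy (low modes after Grimme, 1 M), above the separated molecules.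

Now go back to electronic energy, keep the geometries and change the method. Level after level on the same structures (the saddle point and the minima on both sides, from B3LYP-D3(BJ)/def2-SVP), the barrier in electronic energy above the separated molecules in the gas phase reads 11.0 kcal/mol at B3LYP-D3(BJ)/def2-SVP, 15.9 kcal/mol at M06-2X/6-31G(d), 22.6 kcal/mol at M06-2X/def2-TZVP, 18.1 kcal/mol at ωB97X-D/6-311+G(d,p) and 20.0 kcal/mol at ωB97M-V/def2-TZVP. How far does each one stand from the level of the geometries? Set against B3LYP-D3(BJ)/def2-SVP, M06-2X/6-31G(d)//B3LYP-D3(BJ)/def2-SVP raises the barrier, counted from the separated molecules, by 4.9 kcal/mol; both barriers are in electronic energy in the gas phase. Next, set against B3LYP-D3(BJ)/def2-SVP, M06-2X/def2-TZVP//B3LYP-D3(BJ)/def2-SVP raises the barrier, counted from the separated molecules, by 11.6 kcal/mol; both barriers are in electronic energy in the gas phase. And finally, set against B3LYP-D3(BJ)/def2-SVP, ωB97X-D/6-311+G(d,p)//B3LYP-D3(BJ)/def2-SVP raises the barrier, counted from the separated molecules, by 7.1 kcal/mol; both barriers are in electronic energy in the gas phase.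

Where does the step lead? The path closes with a -24.6 kcal/mol reaction energy at ωB97M-V/def2-TZVP//B3LYP-D3(BJ)/def2-SVP in the gas phase, in electronic energy, between the minima at the two ends of the path. The level of the geometries has a -19.0 kcal/mol reaction energy at B3LYP-D3(BJ)/def2-SVP in the gas phase, in electronic energy, between the minima at the two ends of the path. The step also delivers a -29.7 kcal/mol reaction energy at ωB97M-V/def2-TZVP//B3LYP-D3(BJ)/def2-SVP in the gas phase, in electronic energy, between the separate, relaxed molecules of the two sides. The blind forecast of -29.0 kcal/mol for the reaction energy in electronic energy between the separate, relaxed molecules of the two sides at ωB97M-V/def2-TZVP//B3LYP-D3(BJ)/def2-SVP in the gas phase turned out 0.7 kcal/mol too high, which counts as a hit.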